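Which bonds have to be made and broken in `n1ccccc1-c1ccc2n(c1)cc(n2)C(N(c1[c:6]noc1)C[CH:4]=[CH2:5])=O>>C(N1C[C@@H:4]([CH2:5])[c:6]2c1con2)(c1nc2n(cc(cc2)-c2ccccn2)c1)=O`? C4-C6 forms. C5-C4, drawn double in the reactant, becomes a single bond. What sits on these atoms? C6 carries the unpaired electron in the reactant. It stands in a five-membered ring with one oxygen and one nitrogen, bonded to that ring nitrogen and next to the ring carbon that bears the amide nitrogen. C4 is the inner carbon of the allyl group, one methylene away from the same amide nitrogen. C5 is the terminal carbon, and it carries the unpaired electron in the product. The amide carbonyl bears the fused ring system, and neither C4 nor C6 belongs to it.

What happens here is an attack of an aryl radical on an allyl group that makes a five-membered ring.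

What has to be known about the saddle point? How close does C6 stand to C4 there, and does C5-C4 look like the bond of the reactant or that of the product? The transition state shows C4-C6 of length 2.24 Å at the saddle, and the product shows C4-C6 measuring 1.51 Å at the end of the path. For the second bond, the reactant has C5-C4 of length 1.32 Å at the start of the path, and the transition state has C5-C4 at 1.35 Å at the saddle point. The product has C5-C4 at 1.48 Å at the product end.

Geometry alone leaves the energies open: how high is the barrier, and where does the step finish? Behind both geometries and energies stands OrbMol v2 (a neural network potential). For the energies, barriers count from the reactant-side minimum, as gas-phase electronic energy. The computation finds a barrier of 5.3 kcal/mol for this closure. For the step as a whole, it gives a reaction energy of -31.6 kcal/mol, between the minima at either end. The barrier rests on a single starting conformer. The potential was built to copy ωB97M-V/def2-TZVPD.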